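`C[C@:5]1(c2ccccc2)[CH:2]=[CH:4][CH2:1][S:3]1(=O)=O`

Notes to self on this one. C5 carries a methyl group and a phenyl group and is bonded to S3 and C2. S3 carries two oxygens and is bonded to C5 and C1. C1 is a methylene group bonded to S3 and C4. C2 and C4 each carry one hydrogen and share the double bond of the ring, which has five atoms as drawn.

The step as drawn: `C[C@:5]1(c2ccccc2)[CH:2]=[CH:4][CH2:1][S:3]1(=O)=O>>C/[C:5](c1ccccc1)=[CH:2]\[CH:4]=[CH2:1].O=[S:3]=O`. As drawn, from left to right, this step is a cheletropic loss of sulfur dioxide from a 3-sulfolene to a diene. Reading the two sides against each other, C5-S3 and C1-S3 break, and S3 leaves with its two oxygens. C5-C2 rises to a double bond, C4-C1 rises to a double bond, and C2-C4 drops to a single bond.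

The saddle point and the minima on both sides were optimised at B3LYP-D3(BJ)/def2-SVP, and every other level here is a single point on those geometries. Open questions: how high is the saddle point above the ring at that level? How far does that number differ at the other levels? And how far does the reaction energy differ?

For the bookkeeping, energies are given in electronic energy at B3LYP-D3(BJ)/def2-SVP in the gas phase, unless something else is named, and a barrier is counted from the reactant at its lowest located minimum. The computed starting value is a barrier of 17.6 kcal/mol in electronic energy above the reactant at its lowest located minimum at B3LYP-D3(BJ)/def2-SVP in the gas phase. Swapping the basis set alone, the calculation has a barrier of 21.4 kcal/mol in electronic energy above the reactant at its lowest located minimum at B3LYP-D3(BJ)/def2-TZVP//B3LYP-D3(BJ)/def2-SVP in the gas phase. A second functional on the first basis set comes out with a barrier of 25.2 kcal/mol in electronic energy above the reactant at its lowest located minimum at PBE0-D3(BJ)/def2-SVP//B3LYP-D3(BJ)/def2-SVP in the gas phase. That second functional on the second basis set yields a barrier of 29.3 kcal/mol in electronic energy above the reactant at its lowest located minimum at PBE0-D3(BJ)/def2-TZVP//B3LYP-D3(BJ)/def2-SVP in the gas phase. A third functional, back on the first basis set, gives a barrier of 27.0 kcal/mol in electronic energy above the reactant at its lowest located minimum at ωB97X-D/def2-SVP//B3LYP-D3(BJ)/def2-SVP in the gas phase.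

Now the two sides as separate molecules, the diene and sulfur dioxide against the ring. In the same order of levels, the list opens with a reaction energy in electronic energy between the separate, relaxed molecules of the two sides at B3LYP-D3(BJ)/def2-SVP in the gas phase that comes to 6.3 kcal/mol. Next comes a reaction energy in electronic energy between the separate, relaxed molecules of the two sides at B3LYP-D3(BJ)/def2-TZVP//B3LYP-D3(BJ)/def2-SVP in the gas phase that comes to 8.2 kcal/mol. The second functional brings a reaction energy in electronic energy between the separate, relaxed molecules of the two sides at PBE0-D3(BJ)/def2-SVP//B3LYP-D3(BJ)/def2-SVP in the gas phase that comes to 16.9 kcal/mol, and on the second basis set a reaction energy in electronic energy between the separate, relaxed molecules of the two sides at PBE0-D3(BJ)/def2-TZVP//B3LYP-D3(BJ)/def2-SVP in the gas phase that comes to 19.4 kcal/mol. The third functional brings a reaction energy in electronic energy between the separate, relaxed molecules of the two sides at ωB97X-D/def2-SVP//B3LYP-D3(BJ)/def2-SVP in the gas phase that comes to 10.2 kcal/mol.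

Now the shifts of the barrier, measured against the geometry's own level and taken in that order. For the basis set alone, in electronic energy in the gas phase, the change from B3LYP-D3(BJ)/def2-SVP to B3LYP-D3(BJ)/def2-TZVP//B3LYP-D3(BJ)/def2-SVP raises the barrier, counted from the reactant at its lowest located minimum, by 3.8 kcal/mol. For the second functional on the first basis set, in electronic energy in the gas phase, the change from B3LYP-D3(BJ)/def2-SVP to PBE0-D3(BJ)/def2-SVP//B3LYP-D3(BJ)/def2-SVP raises the barrier, counted from the reactant at its lowest located minimum, by 7.6 kcal/mol. For that functional on the second basis set, in electronic energy in the gas phase, the change from B3LYP-D3(BJ)/def2-SVP to PBE0-D3(BJ)/def2-TZVP//B3LYP-D3(BJ)/def2-SVP raises the barrier, counted from the reactant at its lowest located minimum, by 11.7 kcal/mol. Last, for the third functional, in electronic energy in the gas phase, the change from B3LYP-D3(BJ)/def2-SVP to ωB97X-D/def2-SVP//B3LYP-D3(BJ)/def2-SVP raises the barrier, counted from the reactant at its lowest located minimum, by 9.4 kcal/mol.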